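Look at `C[C:1](C)=[O+:9][O-:7].CCCC[OH:2]>>CCCC[O:2][C:1](C)(C)[O:9][OH:7]`: C1-O2 and O7-H2 have to be made, and O2-H2 has to be broken. The step drawn here, read from left to right, is an addition of the O-H bond of a single water or alcohol molecule across a carbonyl oxide, computed in the gas phase. What do you have on the left? You have two separate molecules, and the carbonyl oxide comes first. Its carbon, C1, carries two methyl groups. C1-O9 is drawn as a double bond, O9 bears the formal positive charge, and the terminal O7 bears the formal negative charge. And the alcohol? It is a straight butyl chain with O2 at its end and H2 on O2. Now follow the named atoms across the arrow. Which atom does O2 find? It finds C1, and the new bond C1-O2 ties the butyl chain to that carbon. What happens to H2? O2-H2 breaks, and H2 ends up on O7 in the new bond O7-H2. C1-O9 drops to a single bond. What becomes of the two formal charges? Neither O9 nor O7 bears one on the right, so the product is drawn as a neutral molecule. What do you call that product? It is a single molecule in which C1 bears a butoxy group through O2 and a hydroperoxy group through O9, and that hydroperoxy group ends in the former H2 on O7. A single level serves throughout, B3LYP-D3(BJ)/def2-SVP in the gas phase, for geometries and harmonic frequencies too; both reaction energies are differences between the separate, relaxed molecules of the two sides, product side less reactant side; in this class two molecules become one; 298.15 K, every species an ideal gas at 1 atm. This step has an electronic reaction energy of -44.4 kcal/mol; in free energy it stands at -28.4 kcal/mol: a correction of +16.0 kcal/mol. The entropy term alone comes to +13.3 kcal/mol: the product is one molecule where two moved and turned freely, and that motion is now vibration; zero-point energy and thermal enthalpy make up the other +2.7 kcal/mol of the correction. Over all 22,021 computed steps in which two molecules become one, whatever their class, none larger than 28 non-hydrogen atoms, the median of the corrections is +18.1 kcal/mol and four in five fall between +16.1 kcal/mol and +19.7 kcal/mol; without a class to go by, the estimate is the electronic reaction energy plus 18.1 kcal/mol, give or take 2.0 kcal/mol. That margin comes from the classes counted, most of them cycloadditions, and does not hold for every class: many steps that join two molecules add only about 15 kcal/mol. In this class by itself 95 steps are counted: a median correction of +15.4 kcal/mol, with four in five from +13.6 kcal/mol to +16.6 kcal/mol; the step told here stands inside that range. With the class known, add 15.4 kcal/mol to a further step's electronic reaction energy to get the one in free energy, with a margin of 1.8 kcal/mol, that range's farthest reach from its median; the margins told here describe the correction's spread, not the reaction energy's accuracy. Here the rule by the count of molecules yields -26.3 kcal/mol and the calculation -28.4 kcal/mol: a gap of 2.1 kcal/mol, outside that rule's margin of 2.0 kcal/mol. By the class's median, -44.4 kcal/mol plus 15.4 kcal/mol, the estimate for this step is -29.0 kcal/mol: a gap of 0.6 kcal/mol to the computed -28.4 kcal/mol, inside the class's margin of 1.8 kcal/mol; on this step the class's rule is the closer of the two.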